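A: People quote several numbers for the barrier of this step, so which one is "the barrier"?

B: The bonds to follow stand in this drawing: `CC[N+:2]([CH-:7][CH:3]=[CH2:1])=[CH2:8]>>CC[N:2]1[CH:7]=[CH:3][CH2:1][CH2:8]1`. C8-C1 forms, and no bond breaks as drawn. In the same step C7-C3 rises to a double bond, C3-C1 drops to a single bond, and N2-C8 drops to a single bond. The reactant `[CH2:1]=[CH:3][CH-:7][N+:2](=[CH2:8])CC` has a formal positive charge on N2 and a formal negative charge on C7. The product `CCN1C=CCC1` holds a five-membered ring and carries no formal charge. The step drawn here, read from left to right, is a 1,5-electrocyclisation of a C-vinyl azomethine ylide.

How high is the climb between these two ends? And what exactly does each quoted number count?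

Let us fix the ground rules: unless something else is named, an energy here is an electronic energy at ωB97M-V/def2-TZVP on geometries from B3LYP-D3(BJ)/def2-SVP in the gas phase, and a barrier is counted from the reactant at its lowest located minimum. For this step the calculation gives a barrier of 10.3 kcal/mol in electronic energy above the reactant at its lowest located minimum at ωB97M-V/def2-TZVP//B3LYP-D3(BJ)/def2-SVP in the gas phase.

Now take the kinds of energy one at a time, starting from that bare electronic energy. Zero-point energy is the vibrational energy that a molecule keeps even in its lowest vibrational state. With this term included, the step has a barrier of 10.1 kcal/mol in electronic energy with zero-point energy above the reactant at its lowest located minimum at ωB97M-V/def2-TZVP//B3LYP-D3(BJ)/def2-SVP in the gas phase. Enthalpy comes next, and here the step has a barrier of 9.5 kcal/mol in enthalpy above the reactant at its lowest located minimum at ωB97M-V/def2-TZVP//B3LYP-D3(BJ)/def2-SVP in the gas phase. For the method behind the geometries, going from electronic energy to enthalpy at B3LYP-D3(BJ)/def2-SVP in the gas phase moves the barrier, counted from the reactant at its lowest located minimum, by 0.8 kcal/mol, which counts as about the same. Free energy is the next kind, and its harmonic form gives a barrier of 10.9 kcal/mol in free energy (harmonic, 1 atm) above the reactant at its lowest located minimum at ωB97M-V/def2-TZVP//B3LYP-D3(BJ)/def2-SVP in the gas phase. With the low modes treated after Grimme, the step has a barrier of 10.7 kcal/mol in free energy (low modes after Grimme, 1 atm) above the reactant at its lowest located minimum at ωB97M-V/def2-TZVP//B3LYP-D3(BJ)/def2-SVP in the gas phase. The standard state is the final setting to change. The harmonic treatment then gives a barrier of 10.9 kcal/mol in free energy (harmonic, 1 M) above the reactant at its lowest located minimum at ωB97M-V/def2-TZVP//B3LYP-D3(BJ)/def2-SVP in the gas phase. The Grimme treatment gives a barrier of 10.7 kcal/mol in free energy (low modes after Grimme, 1 M) above the reactant at its lowest located minimum at ωB97M-V/def2-TZVP//B3LYP-D3(BJ)/def2-SVP in the gas phase.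

From where is all of this counted? The step has one reacting molecule, so there are no separated partners to count from. A second zero sits on the path itself, and from it the step has a barrier of 10.3 kcal/mol in electronic energy above the minimum at the reactant end of the path at ωB97M-V/def2-TZVP//B3LYP-D3(BJ)/def2-SVP in the gas phase.

Where does the step lead? It ends with a reaction energy of -41.9 kcal/mol in electronic energy between the minima at the two ends of the path at ωB97M-V/def2-TZVP//B3LYP-D3(BJ)/def2-SVP in the gas phase. The calculation also holds a reaction energy of -35.1 kcal/mol in electronic energy between the minima at the two ends of the path at B3LYP-D3(BJ)/def2-SVP in the gas phase.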